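`[CH:3]#[N+:6][S-:2].C[C:9](C)=[CH:8]c1ncco1>>C[C:9]1(C)[S:2][N:6]=[CH:3][C@@H:8]1c1ncco1`

`N#CC[C:3]#[N+:6][S-:2].C[C:9](C)=[CH:8]c1ncco1>>C[C:9]1(C)[S:2][N:6]=[C:3](CC#N)[C@H:8]1c1ncco1`

As drawn, from left to right, either reaction is a 1,3-dipolar cycloaddition of a nitrile sulfide to an alkene.

One change separates the two drawings: C3 carries a hydrogen in the hydrogen member and a cyanomethyl group in the cyanomethyl member, that group being a methylene bonded to C3 and ending in a cyano group. Everything else is shared. In each case the dipole is a nitrile sulfide, the chain C3, N6, S2, with a triple bond between C3 and N6, a formal plus charge on N6 and a formal minus charge on S2. The alkene partner is the same molecule for both members. C8 and C9 are joined by a double bond; C9 carries two methyl groups, and C8 carries one hydrogen and an oxazole ring, attached through the ring carbon between its nitrogen and oxygen.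

Two bonds form in both members: C3-C8 and S2-C9. No bond is drawn as breaking. C8-C9 drops to a single bond, and C3-N6 is drawn triple in the dipole and double in the product. The changed group sits directly on a reacting atom. That atom, C3, is one end of the new C3-C8 bond.

Each product is a five-membered ring holding one sulfur and one nitrogen, with no formal charges. Going round the ring, the atoms run S2, N6, C3, C8, C9. The oxazole ring stays on C8, which is drawn as a stereocentre, and the two methyl groups stay on C9. C3 keeps its hydrogen or its cyanomethyl group.

For either member a barrier is the height above the separated molecules; electronic energy and the gas phase hold for every barrier here; both levels are asked on one set of geometries, optimised at B3LYP-D3(BJ)/def2-SVP; which barrier is the lower is said only for gaps over 1.0 kcal/mol.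

The hydrogen member comes to a barrier of 7.1 kcal/mol at B3LYP-D3(BJ)/def2-SVP, the cyanomethyl member to one of 2.0 kcal/mol; the gap is 5.1 kcal/mol, and the lower barrier is the cyanomethyl member's.

At ωB97M-V/def2-TZVP one finds a barrier of 11.1 kcal/mol for the hydrogen member and of 6.7 kcal/mol for the cyanomethyl member: the cyanomethyl member has the lower one, by 4.4 kcal/mol.

The hydrogen member's barrier moves by +4.0 kcal/mol from B3LYP-D3(BJ)/def2-SVP to ωB97M-V/def2-TZVP, the cyanomethyl member's by +4.7 kcal/mol; with its sign, as the cyanomethyl member's barrier less the hydrogen member's, the gap reads -5.1 kcal/mol and then -4.4 kcal/mol: a move of 0.7 kcal/mol.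

With 522 pairs of 364 reactions of this class counted, a barrier's move has a median size of 5.1 kcal/mol, a gap's move one of 0.4 kcal/mol, and eight of ten gaps move by no more than 0.8 kcal/mol; among the 284 pairs with a called gap at B3LYP-D3(BJ)/def2-SVP the order is the same at ωB97M-V/def2-TZVP for 243, the other way round for none and too close to call for 41; the count holds this pair too.

Where a further pair of the class comes in, the gap at B3LYP-D3(BJ)/def2-SVP carries over to ωB97M-V/def2-TZVP as it is, within 0.8 kcal/mol in eight cases of ten; a barrier by itself moves by 5.1 kcal/mol in the median, at least twice as far as a gap (0.4 kcal/mol); these numbers are on the change of level alone, not on how true either level is.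

Here the gap moves by 0.7 kcal/mol and so lies within the 0.8 kcal/mol that eight of ten keep; the pair's order holds: the cyanomethyl member has the lower barrier at B3LYP-D3(BJ)/def2-SVP and at ωB97M-V/def2-TZVP.

How often such an estimate holds was counted on some computed cases of the class; for further cases it may hold less often.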